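`[CH:7]#[N+:8][S-:3].Cc1cccc([C:9](C)=[O:6])c1`

Two bonds have to be made, C7-O6 and S3-C9, and two others change their order, C7-N8 and O6-C9, all of them labelled in the reaction as drawn: `[CH:7]#[N+:8][S-:3].Cc1cccc([C:9](C)=[O:6])c1>>Cc1cccc([C@:9]2(C)[S:3][N:8]=[CH:7][O:6]2)c1`. The step drawn here, read from left to right, is a 1,3-dipolar cycloaddition of a nitrile sulfide to a carbonyl group.

The nitrile sulfide is a chain of three heavy atoms. C7 is its carbon end and carries one hydrogen. C7 is joined by a triple bond to N8, which has a formal positive charge, and N8 is joined by a single bond to S3, which has a formal negative charge. S3 is the sulfur end and has no other neighbour.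

The carbonyl partner is a ketone. Its carbonyl carbon, C9, carries a methyl group and a benzene ring, and that ring has a methyl group of its own, meta to C9. O6 is the carbonyl oxygen, double-bonded to C9 and carrying nothing else.

Each end of the nitrile sulfide meets one end of the carbonyl group: C7 takes O6 and S3 takes C9. Every atom of both partners ends up in the product, and the drawing shows no bond broken outright. C7-N8, triple in the nitrile sulfide, is drawn as a double bond in the product, and O6-C9 drops to a single bond.

What is new is a five-membered ring of C9, S3, N8, C7 and O6, with both formal charges gone. C7 now bears its hydrogen, O6 and a double bond to N8. C9 now bears S3, O6, its methyl group and the benzene ring, four different substituents, and the product is drawn with a defined configuration at that carbon.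

On geometries from B3LYP-D3(BJ)/def2-SVP throughout: electronic energies in the gas phase, with barriers from the separated molecules. The barrier of this step: 5.3 kcal/mol at B3LYP-D3(BJ)/def2-SVP; 7.8 kcal/mol at B3LYP-D3(BJ)/def2-TZVP; the move, +2.5 kcal/mol. In its class, 35 steps computed alike, the same change comes to +3.3 kcal/mol in the median and to between +2.2 kcal/mol and +4.2 kcal/mol in eight of ten: this step lies inside that span. What to allow for on a next step of this class computed alike: 1.1 kcal/mol around the barrier at B3LYP-D3(BJ)/def2-SVP with the class's median added, as in eight of ten or more of these steps. This step's own sum, 8.6 kcal/mol, misses its barrier at B3LYP-D3(BJ)/def2-TZVP by 0.8 kcal/mol: within the allowance; without the median added the miss is 2.5 kcal/mol; this step is itself among the 35 steps counted.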